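`COC[N:5]=[N+:6]=[N-:4].C[C:8](C)=[CH:2]CC#N`

What does one group on N5 do to the barrier when the azide `COCN=[N+]=[N-]` meets the alkene `CC(C)=CCC#N`?

The reaction as drawn is `COC[N:5]=[N+:6]=[N-:4].C[C:8](C)=[CH:2]CC#N>>COC[N:5]1[N:6]=[N:4][C@H:2](CC#N)[C:8]1(C)C`. Two bonds form, N5-C8 and N4-C2, and a ring of five atoms closes: N5, N6, N4, C2 and C8. C8-C2 drops to a single bond, and N5-N6 drops to a single bond as well. C8 carries two methyl groups, while C2 carries a hydrogen and the cyanomethyl chain.

What is changed? The second member starts from `[N-:4]=[N+:6]=[N:5]c1ccccc1Cl`: the methoxymethyl group on N5 gives way to a 2-chlorophenyl group, and the alkene stays as it was. The group stands directly on N5, an atom that gains a bond in this step. Three questions stay open. What becomes of the barrier? What charge do N5 and N4 carry at the transition state? Where does the step end?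

How high is the barrier for each group? The energies need a convention: unless the sentence names something else, read every energy as electronic energy at ωB97M-V/def2-TZVP on geometries from B3LYP-D3(BJ)/def2-SVP in the gas phase and every barrier as measured from the separated molecules. In the calculation, from the methoxymethyl member to the 2-chlorophenyl member the barrier in electronic energy above the separated molecules at ωB97M-V/def2-TZVP//B3LYP-D3(BJ)/def2-SVP in the gas phase goes down by 3.6 kcal/mol, from 19.2 kcal/mol to 15.6 kcal/mol.

What do the two transition states look like? Charges and bond orders enter here, and the charges are IAO charges and the bond orders are of Wiberg's kind, in the IAO basis, at B3LYP-D3(BJ)/def2-SVP. Along the path, the transition state is early in both members.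

The changed group sits on N5, and N5-C8 is the forming bond to ask about next. What charge does N5 hold there? In the computed transition states, the charge on N5 at the transition state of the 2-chlorophenyl member, -0.21 e, is more positive than that at the transition state of the methoxymethyl member, -0.25 e.

The other forming bond is N4-C2. N6 stands between N4 and N5, and the group sits on N5 alone. What charge does N4 hold in each member? The methoxymethyl member has a charge of -0.18 e on N4 at the transition state of the methoxymethyl member, and the 2-chlorophenyl member has a charge of -0.16 e on N4 at the transition state of the 2-chlorophenyl member.

That leaves the progress of the two new bonds and the alkene carbons C8 and C2. How far have the bonds come, how evenly, and what charge reaches those carbons? The two members are about the same in the mean share of their change in bond order that the two forming bonds have made, the charge on C8, the charge on C2 and the synchronicity, all at the transition state.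

Where does the step end? Each member closes its own ring, `COCN1N=N[C@H](CC#N)C1(C)C` and `CC1(C)[C@H](CC#N)N=NN1c1ccccc1Cl`. On the calculation's count, the reaction energy in electronic energy between the separate, relaxed molecules of the two sides at ωB97M-V/def2-TZVP//B3LYP-D3(BJ)/def2-SVP in the gas phase for the methoxymethyl member, -33.8 kcal/mol, and that for the 2-chlorophenyl member, -33.6 kcal/mol, are about the same.

How do the two barriers stand on the method used for the geometries? The barrier in electronic energy above the separated molecules at B3LYP-D3(BJ)/def2-SVP in the gas phase for the 2-chlorophenyl member, 9.9 kcal/mol, is lower than that for the methoxymethyl member, 12.0 kcal/mol.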